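Question: what does the step `C[CH2:2][N:7]1[CH2:4][C@H:5]1C>>C[CH2:2][CH2:4]/[N:7]=[CH:5]/C` ask of its atoms when it makes C2-C4 and breaks C4-C5 and C2-N7, and how does its barrier stand between two kinds of calculation, among steps of its like and for a next step of the same class? The steps of one class all share one pattern of changing bonds between the same elements; in this step a carbon-carbon bond forms, a carbon-carbon bond breaks, a carbon-nitrogen bond breaks and a carbon-nitrogen single bond becomes a double bond; the members are steps that start from one molecule, taken from two public data sets and computed anew. For the class it counts which bonds change and which of them share an atom, nothing else in the molecule; no member has more than 10 non-hydrogen atoms.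

The reactant is a neutral aziridine, a saturated three-membered ring of N7, C4 and C5. N7 carries an ethyl group, whose methylene carbon is C2, and has no hydrogen. C4 is the ring methylene. C5 is the ring methine carbon: it carries a methyl group and one hydrogen, and it is drawn as a stereocentre. C4-C5 is the ring bond with carbon at both ends, and C2-N7 is the bond that ties the ethyl group to the ring nitrogen. The new bond C2-C4 joins the ethyl methylene to the ring methylene, and N7-C5 rises to a double bond. At the saddle point the reacting atoms C2, C4, C5 and N7 form a ring of four atoms. The product is a neutral open-chain imine: C4 now bears C2 and N7 as part of a propyl group on nitrogen, and C5 bears the methyl group, one hydrogen and the double bond to N7, drawn with the propyl and methyl groups trans across it.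

The geometries come from B3LYP-D3(BJ)/def2-SVP; the barriers, electronic energies in the gas phase, count from the minimum at the reactant end of the path. This step's barrier reads 93.1 kcal/mol at M06-2X/def2-TZVP and 91.9 kcal/mol at ωB97M-V/def2-TZVP, a move by -1.2 kcal/mol. Its class, 162 steps computed alike, has a median of -0.3 kcal/mol for that change, with eight of ten from -1.4 kcal/mol to +1.0 kcal/mol: this step lies inside that span. The class's median move is small, -0.3 kcal/mol, so it is the allowance that counts; for a next step computed alike expect the barrier at ωB97M-V/def2-TZVP within 1.3 kcal/mol of its barrier at M06-2X/def2-TZVP plus the class's median: of the steps counted, eight of ten or more bear that out. With nothing added this step's barriers at M06-2X/def2-TZVP and at ωB97M-V/def2-TZVP lie 1.2 kcal/mol apart; adding the median gives 92.8 kcal/mol and leaves 0.9 kcal/mol: within the allowance. This step is itself among the 162 steps counted.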